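In `CO[C@:9]12[CH:1]=[CH:3][C@H:5]([CH:11]=[C:2]1C)[O:6][C:4]2=O` a methoxy group sits on C9, and in `C[C:2]1=[CH:11][C@@H:5]2[CH:3]=[CH:1][C@@:9]1(C(F)(F)F)[C:4](=O)[O:6]2` a trifluoromethyl group sits on that same atom. C9 is a bridgehead bonded to the carbonyl carbon C4 and to the ring carbons C1 and C2, and C2 carries a methyl group. C5, the other bridgehead, is bonded to the ring oxygen O6. The two molecules differ in nothing else. The step is drawn for the methoxy member as `CO[C@@:9]12[CH:1]=[CH:3][C@@H:5]([O:6][C:4]1=O)[CH:11]=[C:2]2C>>CO[c:9]1[cH:1][cH:3][cH:5][cH:11][c:2]1C.O=[C:4]=[O:6]` and for the trifluoromethyl member as `C[C:2]1=[CH:11][C@H:5]2[O:6][C:4](=O)[C@:9]1(C(F)(F)F)[CH:1]=[CH:3]2>>O=[C:4]=[O:6].C[c:2]1[c:9](C(F)(F)F)[cH:1][cH:3][cH:5][cH:11]1`. In both, C9-C4 breaks and C5-O6 breaks, carbon dioxide leaves, and the six remaining ring carbons become a benzene ring. The varied group stands on an atom that loses a bond.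

From these structures one would expect positive charge to develop on C9 at the transition state. The forecaster reasoned that a group able to donate electron density to that carbon would lower the barrier. A group that withdraws density should raise it. The forecaster judged that the oxygen lone pair of the methoxy group would stabilise this charge. The trifluoromethyl group was expected to destabilise it by induction. The forecaster concluded that the methoxy member would have the lower barrier and that the gap between the two would be clear.

What follows is electronic energy at ωB97M-V/def2-TZVP on geometries from B3LYP-D3(BJ)/def2-SVP in the gas phase wherever nothing else is named, with each barrier counted from the reactant at its lowest located minimum. As to the order of the two members, the blind forecast that the methoxy member would have the lower barrier holds: the barrier in electronic energy above the reactant at its lowest located minimum at ωB97M-V/def2-TZVP//B3LYP-D3(BJ)/def2-SVP in the gas phase for the trifluoromethyl member, 19.0 kcal/mol, is higher than that for the methoxy member, 16.6 kcal/mol. The blind forecast of 4.0 kcal/mol for the gap by which the methoxy member would lie below the other, both barriers taken in electronic energy above the reactant at its lowest located minimum at ωB97M-V/def2-TZVP//B3LYP-D3(BJ)/def2-SVP in the gas phase, came out 1.6 kcal/mol too large, which counts as a hit. In the calculation, the barrier in electronic energy above the reactant at its lowest located minimum at ωB97M-V/def2-TZVP//B3LYP-D3(BJ)/def2-SVP in the gas phase of the methoxy member lies 2.4 kcal/mol below that of the trifluoromethyl member.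

What do the two transition states look like? Bond orders are Wiberg bond orders in the IAO basis, at B3LYP-D3(BJ)/def2-SVP. The bond at the varied atom is C9-C4, and the bond at the other bridgehead is C5-O6. The methoxy member shows 1.78 Å for C9-C4 and 1.87 Å for C5-O6 at the transition state of the methoxy member, and the trifluoromethyl member shows 1.79 Å for C9-C4 and 1.91 Å for C5-O6 at the transition state of the trifluoromethyl member. Taking the carbon-oxygen bond on its own, C5-O6 at the transition state of the methoxy member, 1.87 Å, is shorter than that bond at the transition state of the trifluoromethyl member, 1.91 Å. The two members are about the same in the C9-C4 distance, the share of its change in bond order that C9-C4 has made and the share of its change in bond order that C5-O6 has made, all at the transition state. Within each member the two breaking bonds can be set against each other. At the transition state of the methoxy member, C5-O6 is further along than C9-C4, and at the transition state of the trifluoromethyl member, C9-C4 is less advanced than C5-O6. As for the position on the path, the transition state is early in both members.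

The arene products are `COc1ccccc1C` and `Cc1ccccc1C(F)(F)F`, each formed beside carbon dioxide. For the whole step, the reaction energy in electronic energy between the separate, relaxed molecules of the two sides at ωB97M-V/def2-TZVP//B3LYP-D3(BJ)/def2-SVP in the gas phase for the methoxy member, -47.2 kcal/mol, is lower than that for the trifluoromethyl member, -45.2 kcal/mol. For the barrier once more, the barrier in electronic energy above the reactant at its lowest located minimum at B3LYP-D3(BJ)/def2-SVP in the gas phase for the trifluoromethyl member, 14.2 kcal/mol, is higher than that for the methoxy member, 11.8 kcal/mol.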